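Look at what sits on the reacting atoms in this drawing: `C/[CH:2]=[CH:8]/[CH:5]=[O:9].C[C:7](C)=[CH:6]c1ccco1>>C[C@@H:2]1[CH:8]=[CH:5][O:9][C@@H:6](c2ccco2)[C:7]1(C)C`. On the left you have two molecules. In `C/[CH:2]=[CH:8]/[CH:5]=[O:9]`, C2 carries a methyl group and is double-bonded to C8. C8 is joined to C5, the carbonyl carbon, and C5 is double-bonded to O9. In `C[C:7](C)=[CH:6]c1ccco1`, C7 carries two methyl groups, C6 carries a furyl ring, and the two carbons are double-bonded to each other. What must change? Two bonds form, C2-C7 and O9-C6, and a ring of six atoms appears in the drawn product. C2-C8 drops to a single bond, as do C5-O9 and C7-C6, while C8-C5 rises to a double bond.

The step drawn here, read from left to right, is a hetero-Diels-Alder reaction of a heterodiene with an alkene.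

What should you expect from these structures? The forecaster reasoned that the enal would be electron-poor. It reasoned that the furyl group and the two methyl groups would make the alkene electron-rich. It expected C7 to be the nucleophilic end because the furyl ring would share the positive charge left at C6. It expected C2 to be the electrophilic end of the enal. The forecaster concluded that C2-C7 should change before O9-C6. It expected one transition state with no intermediate, roughly midway along the path. It reasoned that the two methyl groups on C7 would raise the barrier somewhat. It thought the charge shared with the furyl ring would keep the distortion moderate.

Now to the calculation. Fix the reference first: unless something else is named, barriers are counted from the complex of the two partners and given in electronic energy, in the gas phase, at B3LYP-D3(BJ)/def2-SVP. For how far a bond has changed, note that the bond orders are of Wiberg's kind, in the IAO basis.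

Walk up the path and keep your eye on C2-C7 and O9-C6. 25% into the stretch of the path in which the bonds change, the electronic energy at B3LYP-D3(BJ)/def2-SVP in the gas phase stands at 24.3 kcal/mol above the complex of the two partners; C2-C7 is 2.29 Å long (bond order 0.22), O9-C6 is 2.34 Å long (0.11).

Where does the transition state lie? The transition state comes at 45% of the stretch of the path in which the bonds change. The blind forecast that the transition state would be central holds: early or late is judged here by the bond orders: on average the two forming bonds have come 42% of their way at the transition state (early under 40%, late over 60%), which makes it central; the place on the way, in per cent of the stretch, is a second measure.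

How high is the climb? With the larger basis, the calculation puts it at a barrier of 33.7 kcal/mol above the complex of the two partners, in electronic energy at ωB97M-V/def2-TZVP//B3LYP-D3(BJ)/def2-SVP in the gas phase. The path's own figure is a barrier of 29.4 kcal/mol above the complex of the two partners, in electronic energy at B3LYP-D3(BJ)/def2-SVP in the gas phase. The blind forecast of 21.0 kcal/mol for the barrier in electronic energy above the complex of the two partners at B3LYP-D3(BJ)/def2-SVP in the gas phase was 8.4 kcal/mol too low.

Do the two new bonds change together or one after the other? C2-C7 is half changed at 42% of the stretch of the path in which the bonds change, and O9-C6 is half changed at 64% of that stretch. On the sequence: the blind forecast that C2-C7 would change before O9-C6 along the path holds: along the path C2-C7 changes before O9-C6. As for the shape of the path, the forecast that the path would run in one stage holds: the path runs in one stage.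

Now look once more at C2-C7 and O9-C6. 96% into the stretch of the path in which the bonds change, the electronic energy at B3LYP-D3(BJ)/def2-SVP in the gas phase stands at 5.5 kcal/mol above the complex of the two partners; C2-C7 is 1.58 Å long (bond order 0.93), O9-C6 is 1.61 Å long (0.81). At 96% of that stretch the path is not yet at its end: the energy there lies 17.9 kcal/mol above the minimum at the product end of the path. The step has a -12.4 kcal/mol reaction energy between the minima at the two ends of the path, in electronic energy at B3LYP-D3(BJ)/def2-SVP in the gas phase.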